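Start with what sits on the reacting atoms in `N[CH:3]=O.C=[C:9]=[NH+:5][C-:6]=C>>C=[CH:9][NH:5][C:6](=C)[C:3](N)=O`: C3 carries an amino group, a doubly bonded oxygen and H3, C6 carries a methylene end and N5, and C9 also carries a methylene end and N5. This step is classed by the bonds that change in it: a carbon-carbon bond forms, a carbon-hydrogen bond forms, a carbon-hydrogen bond breaks and a carbon-nitrogen double bond becomes a single bond; the other members are steps that start from two molecules, taken from a public data set and computed anew, that share this pattern. For the class it counts which bonds change and which of them share an atom, nothing else in the molecules; no member has more than 10 non-hydrogen atoms. One partner is formamide, and C3 is its carbonyl carbon, with H3 as the hydrogen on that carbon. The other partner is an open chain of five heavy atoms with formal charges on two neighbouring atoms: N5 bears a plus charge and its own hydrogen, and C6 bears a minus charge. C9, on the other side of N5, is the middle carbon of a run of two double bonds, one to its methylene end and one to N5. Neither C9 nor C6 bears a hydrogen as drawn. Two bonds form and one breaks. C3-H3 breaks. C3-C6 forms, joining the carbonyl carbon of formamide to the carbon with the minus charge. C9-H3 forms, and this gives H3 a new place on C9. The product is an open chain with no formal charges: C6 now bears the amide group, C9 now bears the former H3, and N5 has single bonds to both of these carbons. Counted from the separated molecules: electronic energies, gas phase, geometries from B3LYP-D3(BJ)/def2-SVP throughout. 6.1 kcal/mol at M06-2X/def2-TZVP, 6.0 kcal/mol at ωB97M-V/def2-TZVP: this step's barrier moves by -0.1 kcal/mol between the two. The class's own record, 78 steps computed alike: a median move of -1.2 kcal/mol, eight of ten from -1.8 kcal/mol to -0.5 kcal/mol: this step lies over the upper end of that span. A next step of this class computed alike: its barrier at M06-2X/def2-TZVP plus the class's median, give or take 0.7 kcal/mol, is what to expect at ωB97M-V/def2-TZVP: it held in eight of ten or more of these steps. Left as it stands, this step's 6.1 kcal/mol at M06-2X/def2-TZVP lies 0.1 kcal/mol from its barrier at ωB97M-V/def2-TZVP; once the median is added the distance is 1.1 kcal/mol (the sum: 4.9 kcal/mol): outside the allowance; here the barrier at M06-2X/def2-TZVP taken as it is lies nearer than the sum. The 78 steps counted include this step.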